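I begin with the drawing: `COC(=O)c1ccc([C:9](=O)[O:5]/[CH:3]=[CH:4]\[C:1](C)=[O:7])cc1>>COC(=O)c1ccc([C:9](=O)[O:7]/[C:1](C)=[CH:4]\[CH:3]=[O:5])cc1`. On the left, C9 is the carbonyl carbon of an acyl group, and it carries a benzene ring with a methyl ester group on it. C9 is bonded to O5, and O5 sits on C3. C3 bears one hydrogen and is double-bonded to C4. C4 bears one hydrogen too and is joined to C1. C1 carries a methyl group and is double-bonded to O7, so that end is a methyl ketone. On the right, the same acyl group sits on O7, and C3 has become an aldehyde carbon.

So O7-C9 forms and O5-C9 breaks. In the same step, C1-C4 rises to a double bond and C3-O5 rises to a double bond, while O7-C1 drops to a single bond and C4-C3 drops to a single bond. The step drawn here, read from left to right, is a 1,5-shift of an acyl group between the two oxygens of an enol ester of a 1,3-dicarbonyl compound.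

The saddle point and the minima on both sides were optimised at B3LYP-D3(BJ)/def2-SVP, and every other level is a single point on those geometries. Two things are open. How high is the barrier for the acyl group to pass from O5 to O7? How far does that number differ from level to level? Unless something else is named, an energy here is an electronic energy at B3LYP-D3(BJ)/def2-SVP in the gas phase, and a barrier is counted from the reactant at its lowest located minimum.

I take the shifts now and the barriers themselves then. I go through the levels in the order their names suggest, one functional after another, one basis set after another. The geometry's own functional comes with another basis set. Set against B3LYP-D3(BJ)/def2-SVP, B3LYP-D3(BJ)/6-31G(d)//B3LYP-D3(BJ)/def2-SVP moves the barrier, counted from the reactant at its lowest located minimum, by 0.4 kcal/mol, which counts as about the same, both in electronic energy in the gas phase. A second functional comes in, with two basis sets. Set against B3LYP-D3(BJ)/def2-SVP, PBE0-D3(BJ)/def2-SVP//B3LYP-D3(BJ)/def2-SVP moves the barrier, counted from the reactant at its lowest located minimum, by 0.3 kcal/mol, which counts as about the same, both in electronic energy in the gas phase. Its other basis set is next. Set against B3LYP-D3(BJ)/def2-SVP, PBE0-D3(BJ)/def2-TZVP//B3LYP-D3(BJ)/def2-SVP moves the barrier, counted from the reactant at its lowest located minimum, by 0.1 kcal/mol, which counts as about the same, both in electronic energy in the gas phase. A third functional comes in, again with two basis sets. Set against B3LYP-D3(BJ)/def2-SVP, ωB97X-D/6-311+G(d,p)//B3LYP-D3(BJ)/def2-SVP raises the barrier, counted from the reactant at its lowest located minimum, by 2.1 kcal/mol, both in electronic energy in the gas phase. Its other basis set closes the round. Set against B3LYP-D3(BJ)/def2-SVP, ωB97X-D/def2-TZVP//B3LYP-D3(BJ)/def2-SVP raises the barrier, counted from the reactant at its lowest located minimum, by 2.6 kcal/mol, both in electronic energy in the gas phase.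

Now I write down the barriers themselves, in the same order of levels. With the saddle point and the minima on both sides kept as optimised at B3LYP-D3(BJ)/def2-SVP, the barrier in electronic energy above the reactant at its lowest located minimum in the gas phase comes to 18.9 kcal/mol at B3LYP-D3(BJ)/def2-SVP, 18.5 kcal/mol at B3LYP-D3(BJ)/6-31G(d), 19.2 kcal/mol at PBE0-D3(BJ)/def2-SVP, 19.0 kcal/mol at PBE0-D3(BJ)/def2-TZVP, 20.9 kcal/mol at ωB97X-D/6-311+G(d,p) and 21.5 kcal/mol at ωB97X-D/def2-TZVP.

Now the two ends of the step. What separates `COC(=O)c1ccc(C(=O)O/C=C\C(C)=O)cc1` from `COC(=O)c1ccc(C(=O)O/C(C)=C\C=O)cc1`? The calculation puts down a reaction energy in electronic energy between the separate, relaxed molecules of the two sides at B3LYP-D3(BJ)/def2-SVP in the gas phase that comes to 3.6 kcal/mol. Next I note a reaction energy in electronic energy between the separate, relaxed molecules of the two sides at B3LYP-D3(BJ)/6-31G(d)//B3LYP-D3(BJ)/def2-SVP in the gas phase that comes to 3.8 kcal/mol. I then have a reaction energy in electronic energy between the separate, relaxed molecules of the two sides at PBE0-D3(BJ)/def2-SVP//B3LYP-D3(BJ)/def2-SVP in the gas phase that comes to 3.9 kcal/mol. To that I add a reaction energy in electronic energy between the separate, relaxed molecules of the two sides at PBE0-D3(BJ)/def2-TZVP//B3LYP-D3(BJ)/def2-SVP in the gas phase that comes to 5.1 kcal/mol. I go on with a reaction energy in electronic energy between the separate, relaxed molecules of the two sides at ωB97X-D/6-311+G(d,p)//B3LYP-D3(BJ)/def2-SVP in the gas phase that comes to 5.3 kcal/mol. My round ends with a reaction energy in electronic energy between the separate, relaxed molecules of the two sides at ωB97X-D/def2-TZVP//B3LYP-D3(BJ)/def2-SVP in the gas phase that comes to 5.5 kcal/mol.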